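`C[N:3]=[CH2:9].C=[CH:6][NH:1]N`

Let me take this apart. At the saddle point the reacting atoms form a ring of four: C9, N1, C6 and N3. Now I go to the drawn molecules. In `[CH2:9]=[N:3]C`, N3 carries a methyl group and is double-bonded to C9. In `C=[CH:6][NH:1]N`, N1 is bonded to C6, to a hydrogen and to a second nitrogen, and C6 is double-bonded to a methylene end. I compare these with `C=[CH:6][N:3](C)[CH2:9][NH:1]N` and write down each change. C9-N1 forms. N3-C6 forms. N1-C6 breaks. C9-N3 drops to a single bond. So two bonds form and one breaks, and N1 has exchanged C6 for C9 as its carbon partner.

Now the geometries. The saddle point and the minima on both sides were optimised at B3LYP-D3(BJ)/def2-SVP. Every other level I use is a single point on those geometries. I have two questions. How high is the barrier at the geometry's own level? How far does the number differ at each other level?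

Energies are given in electronic energy at B3LYP-D3(BJ)/def2-SVP in the gas phase, unless something else is named, and a barrier is counted from the separated molecules. The calculation gives a barrier of 51.0 kcal/mol in electronic energy above the separated molecules at B3LYP-D3(BJ)/def2-SVP in the gas phase. That is my reference.

I start with the basis set unchanged and the dispersion term taken away. That level yields a barrier of 56.6 kcal/mol in electronic energy above the separated molecules at B3LYP/def2-SVP//B3LYP-D3(BJ)/def2-SVP in the gas phase. At B3LYP-D3(BJ)/def2-SVP, in electronic energy, the D3(BJ) dispersion term lowers the barrier, counted from the separated molecules, by 5.6 kcal/mol.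

Next I change functional and basis set at once. This single point yields a barrier of 51.4 kcal/mol in electronic energy above the separated molecules at M06-2X/def2-TZVP//B3LYP-D3(BJ)/def2-SVP in the gas phase. Going from B3LYP-D3(BJ)/def2-SVP to M06-2X/def2-TZVP//B3LYP-D3(BJ)/def2-SVP, in electronic energy in the gas phase, moves the barrier, counted from the separated molecules, by 0.4 kcal/mol, which counts as about the same.

One level remains, again with a functional of its own. That single point delivers a barrier of 51.1 kcal/mol in electronic energy above the separated molecules at ωB97M-V/def2-TZVP//B3LYP-D3(BJ)/def2-SVP in the gas phase. Going from B3LYP-D3(BJ)/def2-SVP to ωB97M-V/def2-TZVP//B3LYP-D3(BJ)/def2-SVP, in electronic energy in the gas phase, moves the barrier, counted from the separated molecules, by 0.1 kcal/mol, which counts as about the same.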